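How do I read this ring's loss of sulfur dioxide, and what should I allow for on its barrier?

Take the drawn reaction, `O=[S:3]1(=O)[CH2:1][CH:9]=[CH:6][C:10](c2ccccc2F)=[CH:5][CH2:4]1>>O=[S:3]=O.Fc1ccccc1/[C:10](=[CH:6]/[CH:9]=[CH2:1])[CH:5]=[CH2:4]`, and look at S3: two oxygens sit on it, and its other two bonds run to the methylene carbons C1 and C4. As drawn, from left to right, this step is a cheletropic loss of sulfur dioxide from a 2,7-dihydrothiepine 1,1-dioxide to a hexa-1,3,5-triene whose middle double bond is cis along the chain.

The reactant's ring has seven atoms, in the order S3, C1, C9, C6, C10, C5, C4. C1 is bonded to C9, and C4 to C5, each a carbon of a ring double bond: C9-C6 in one case, C10-C5 in the other. A single bond between C6 and C10 joins these two double bonds. C10 carries a phenyl ring with a fluorine on the ortho carbon; C5, C6 and C9 each carry one hydrogen.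

Two bonds break in this step, C1-S3 and C4-S3, and S3 leaves with its two oxygens as `O=S=O`. On the carbon chain, C1-C9 rises to a double bond, as do C6-C10 and C5-C4. C9-C6 drops to a single bond, and C10-C5 drops to a single bond as well. In the triene `[CH2:1]=[CH:9]/[CH:6]=[C:10](\[CH:5]=[CH2:4])c1ccccc1F`, C1 and C4 are methylene ends of the chain, and the fluorophenyl group stands on the new C6-C10 double bond.

On geometries from B3LYP-D3(BJ)/def2-SVP throughout: electronic energies in the gas phase, with barriers from the reactant at its lowest located minimum. Between B3LYP/def2-SVP and B3LYP-D3(BJ)/def2-SVP this step's barrier moves by +1.7 kcal/mol: from 18.9 kcal/mol to 20.6 kcal/mol. The 137 steps of its class computed alike show +1.6 kcal/mol in the median for that change, eight of ten between +0.9 kcal/mol and +1.8 kcal/mol: this step lies inside that span. For a next step computed alike expect the barrier at B3LYP-D3(BJ)/def2-SVP within 0.7 kcal/mol of its barrier at B3LYP/def2-SVP plus the class's median: eight of ten or more of the counted steps lay inside. Before anything is added, this step's two barriers stand 1.7 kcal/mol apart; once the median is added the distance is 0.1 kcal/mol (the sum: 20.5 kcal/mol): within the allowance. This step belongs to the 137 steps counted. B3LYP-D3(BJ)/def2-SVP puts this step's barrier too low: on the same geometries ωB97M-V/def2-TZVP gives 37.6 kcal/mol.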